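Student: How high is the barrier when these two molecules combine, and what does the transition state look like?

Tutor: Let me begin with what a forecaster thought who saw only the drawn structures. The forecaster pictured a group transfer through a cyclic arrangement with a hydrogen in flight. It reasoned that the terminal carbon of the smaller molecule would be the natural place for that hydrogen to land. It also reasoned that the amino nitrogen should push its lone pair toward the opening ring bond once its hydrogen departs. The forecaster expected the hydrogen transfer to run slightly in front, so that the ring bond would be stretched while the hydrogen would sit roughly midway to its new carbon. The forecaster argued that opening the small ring and the amino push should keep the barrier down, while organising the cyclic arrangement should keep it from vanishing. Weighing these, the forecaster judged that the transition state would be central.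

Now the structures themselves. To fix the names, partner A is `C[C:9]1([NH2:4])C[C:2]1=O`, which bears H4, C2, N4 and C9, and partner B is `[CH2:3]=[C:7]=N`, which bears C3 and C7. The whole change is `C[C:9]1([NH2:4])C[C:2]1=O.N=[C:7]=[CH2:3]>>[H]/N=[C:7](\[C:2](=O)C/[C:9](C)=[N:4]/[H])[CH3:3]`. Partner A holds a three-membered ring in which C9 carries a methyl group and the amino group, and C2 is the carbonyl carbon. Reading the drawing, C3-H4 forms and C2-C7 forms. N4-H4 breaks and C2-C9 breaks, which opens the ring. At the saddle point the reacting atoms make a ring of six.

Where is the hydrogen at that point? The optimised saddle point has a C3-H4 distance of 1.25 Å at the transition state, on the way to a C3-H4 distance of 1.10 Å at the product end of the path. On this length, the blind forecast of 1.40 Å for C3-H4 at the transition state was 0.15 Å too long, which counts as a hit. The bond that the hydrogen leaves starts from an N4-H4 distance of 1.02 Å at the reactant end of the path and shows an N4-H4 distance of 1.49 Å at the transition state.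

Next, the ring bond. It starts with a C2-C9 distance of 1.48 Å at the reactant end of the path, and the saddle point has a C2-C9 distance of 1.69 Å at the transition state. The forecast of 1.85 Å for C2-C9 was 0.16 Å too long. The new carbon-carbon contact stands at a C2-C7 distance of 2.46 Å.

How far has each bond come? A word on the measure: bond orders are Wiberg bond orders in the IAO basis and charges are IAO charges, at B3LYP-D3(BJ)/def2-SVP. For the hydrogen, C3-H4 has made 64% of its change in bond order at the transition state, and N4-H4 has made 67% of its change in bond order. For the carbon skeleton, C2-C9 has made 29% of its change in bond order, and C2-C7 has made 19% of its change in bond order. The motion across the saddle point belongs to a single imaginary frequency of 949i cm-1, in which N4-H4 makes up 57% of the stretching of the four forming and breaking bonds in the imaginary mode and C3-H4 makes up 39% of the stretching of the four forming and breaking bonds in the imaginary mode. Over the whole set, on average the four forming and breaking bonds stand at 45% of their change in bond order at the transition state. As to the position of the saddle point, the blind forecast that the transition state would be central holds: the saddle point is central.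

That leaves your first question, the height. The convention comes before any value: energies are given in electronic energy at ωB97M-V/def2-TZVP//B3LYP-D3(BJ)/def2-SVP in the gas phase, unless something else is named, and a barrier is counted from the complex of the two partners. The cost of bending the two molecules into shape can be split up: the 66.0 kcal/mol of electronic energy to distort partner A, the 18.9 kcal/mol of electronic energy to distort partner B and the electronic interaction energy of -37.9 kcal/mol between them add up to the barrier of 47.0 kcal/mol in electronic energy above the separated molecules at B3LYP-D3(BJ)/def2-SVP in the gas phase. From end to end the calculation finds a reaction energy of -56.5 kcal/mol in electronic energy between the minima at the two ends of the path at ωB97M-V/def2-TZVP//B3LYP-D3(BJ)/def2-SVP in the gas phase. The climb itself comes out as a 60.7 kcal/mol barrier in electronic energy above the complex of the two partners at ωB97M-V/def2-TZVP//B3LYP-D3(BJ)/def2-SVP in the gas phase. Against that value, the blind forecast of 21.0 kcal/mol for the barrier in electronic energy above the complex of the two partners at ωB97M-V/def2-TZVP//B3LYP-D3(BJ)/def2-SVP in the gas phase was 39.7 kcal/mol too low.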